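Take `O=C[C:8](/[CH:5]=[CH:9]\[CH:4]=[CH2:7])=[O:1]>>O=C[C:8]1=[CH:5][CH:9]=[CH:4][CH2:7][O:1]1`: which bonds change in this ring closure, and how high is its barrier?

Let us begin on the left-hand side and read the chain atom by atom. C8 is a ketone carbon, with O1 as its carbonyl oxygen. Directly on C8 sits a formyl group, so the open chain carries two carbonyl groups on neighbouring carbons. The other substituent on C8 is C5, and here a diene begins: C5 is double-bonded to C9, C9 is singly bonded to C4, and C4 is double-bonded to the methylene end C7. The double bond C5-C9 is drawn cis, with C8 and C4 on the same side of it.

Now count along the chain from the oxygen: O1, C8, C5, C9, C4, C7. That makes six atoms, and along them three double bonds alternate with single bonds: C8-O1, C5-C9 and C4-C7. The two ends of this run are O1 and C7, and joining them gives a six-membered ring.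

Turn to the right-hand side, `O=C[C:8]1=[CH:5][CH:9]=[CH:4][CH2:7][O:1]1`. C7 is now a ring methylene joined to O1, so C7-O1 forms. Walk the ring from C7: C7-C4 drops to a single bond, C4-C9 rises to a double bond, C9-C5 drops to a single bond, C5-C8 rises to a double bond, and C8-O1 drops to a single bond. All of this belongs to the same step, no bond breaks, and no hydrogen moves. The ring as drawn thus holds two carbon-carbon double bonds, one ring oxygen and one methylene. The formyl group stays outside the ring on C8, with its own carbonyl intact.

Each number in a solvent rests on single points at the gas-phase geometries, in electronic energy at B3LYP-D3(BJ)/def2-SVP, and is set against the gas phase; the barrier is counted from the minimum at the reactant end of the path; up to 0.5 kcal/mol counts as about the same.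

The calculation finds a barrier of 15.0 kcal/mol in the gas phase for this ring closure.

For acetonitrile, the conductor-like model lowers the barrier by 0.2 kcal/mol; SMD lowers it by 0.7 kcal/mol: the first counts as about the same as in the gas phase.

For toluene, the conductor-like model lowers the barrier by 0.1 kcal/mol; SMD lowers it by 0.6 kcal/mol: the first counts as about the same as in the gas phase.

Acetonitrile and toluene leave the barrier about where the other does, 0.1 kcal/mol apart, both in the conductor-like model.

By charge is meant the IAO charge.

The labelled atoms are, as drawn, C8 and O1 of the ketone, C5 and C9 of the inner double bond, and C4 and C7 of the vinyl end; at them C7-O1 forms, C4-C9 and C5-C8 each rise to a double bond, and C7-C4, C9-C5 and C8-O1 each drop to a single bond.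

Signs aside, the labelled atoms bear about as much charge at the transition state as at the reactant end of the path.

In every 100 steps computed alike whose labelled atoms bear about as much charge, signs aside, at the transition state, acetonitrile in the conductor-like model lowers the barrier in 54, raises it in 13 and leaves it about the same in 33: this step belongs to the 33 with about the same barrier; in SMD acetonitrile lowers this step's barrier.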